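The step is drawn here: `[Pd+:6]<-1(<-[P:1](c2ccccc2)(CC[P:3]1(c1ccccc1)c1ccccc1)c1ccccc1)[CH2:2][CH2:4]c1nc2ccc(C)cc2cc1/C=C/C(c1ncccc1)=O>>[PdH+:6]<-1<-2(<-[CH2:2]=[CH:4]1c1c(/C=C/C(=O)c3ncccc3)cc3c(n1)ccc(c3)C)<-[P:1](c1ccccc1)(CC[P:3]2(c1ccccc1)c1ccccc1)c1ccccc1`. From the pyridine end, the ring carbon next to nitrogen carries a ketone, and the carbonyl carbon leads through an alkene to a quinoline ring. A methyl group sits on the benzene half of that quinoline. The quinoline carbon next to the ring nitrogen carries C4, which bears H4 and is bonded to C2, and C2 is bonded to Pd6. Beyond Pd6 the walk ends at P1 and P3, each bearing phenyl groups. In kind, the step is a beta-hydride elimination at cationic palladium. At the start Pd6 holds bis(diphenylphosphino)ethane. It is not drawn, but at the start H4 and C4 are already held by Pd6, an agostic contact. In the drawing Pd6-H4 forms while C4-H4 breaks; C4 joins Pd6 as part of the bound alkene. Both energies and geometries were produced by a neural network potential named OrbMol v2. The whole carries one positive charge in all, and the counterion was left out. This is one step of the cycle, from a complex taken as already formed.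

The forecaster, given the drawing, the type of step and a note on the start and no number, judged that the cationic metal had already pulled H4 and C4 close, stretching their bond and drawing electrons from it into the vacant site. It concluded that little reorganisation remained beyond a slide of H4 from carbon to metal within an almost flat ring of atoms. It took the chelate as rigid, able to hold the square-plane geometry, and it thought the phenyl groups crowded the metal only moderately. It reasoned that the arriving hydride had to sit opposite a strongly donating phosphorus at some cost in energy, and for that reason it placed the end above the start. It credited the quinoline on C4 with stabilising developing positive character there and with conjugating with the forming alkene, yet it judged that bulk at C4 weakened the hold of that alkene on the metal. It set aside the distant enone and pyridine ketone, unless they made incidental contacts. It settled on a low barrier, a small way back, and a late saddle point, with the bond from Pd6 to H4 almost finished and C4-H4 substantially stretched.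

The calculation takes up these points in turn, energies first. OrbMol v2 approximates ωB97M-V/def2-TZVPD, and a small network trained at that level on similar steps corrected its electronic energies. On Pd6, C2 lies opposite P1 at the start and the former H4 opposite P3 at the end, and no rearranged form was examined. The zero is the first minimum, with gas-phase electronic energy, if nothing else is said. The path passes through a saddle point 6.7 kcal/mol above the start in electronic energy. One initial conformer lies behind the barrier. On the barrier in electronic energy the forecaster gave 5.0 kcal/mol, which is 1.7 kcal/mol too low. The second minimum sits 4.4 kcal/mol above the first in electronic energy. The guess for the end minus the start in electronic energy, 3.0 kcal/mol, ended up 1.4 kcal/mol too low. In one direction, forward or back, the barrier lies near the method's error. Zero-point energy is missing from the electronic energies, while a hydrogen moves in this step. The thermal treatment gives 6.7 kcal/mol as the free energy of activation at 298 K and one atmosphere (low modes after Grimme). In free energy at 298 K, end minus start is 3.8 kcal/mol. The thermal terms stem from the uncorrected potential.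

The bonds around the moving hydrogen come next. C4-H4 passes from 1.18 Å at the start to 1.72 Å at the transition state. The guess for C4-H4 at the transition state, 1.50 Å, turned out 0.22 Å too short. Pd6-H4 is 1.59 Å at the transition state and 1.56 Å at the end. The guess for Pd6-H4 at the transition state, 1.62 Å, came out 0.03 Å too long. The remaining contacts complete the picture at the metal. Pd6-C4 is 2.35 Å at the start and 2.27 Å at the saddle. Pd6-C2 passes from 2.03 Å through 2.15 Å in the transition structure to 2.29 Å. At the start C2-C4 is 1.50 Å, at the saddle point 1.40 Å, at the end 1.36 Å. Pd6-P1 moves from 2.35 Å at the start to 2.29 Å at the saddle point and to 2.24 Å at the end. Pd6-P3 runs from 2.25 Å at the start to 2.34 Å at the saddle and to 2.37 Å at the end.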